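`ClC(Cl)(Cl)[C:7](=[NH:9])[O:2][CH2:1]/[CH:8]=[CH:6]/c1ccccn1`

Let us begin with what is on the board. C7 carries the trichloromethyl group, and it holds O2 by a single bond and N9 by a double bond; N9 has one hydrogen. O2 is joined to the methylene carbon C1, C1 to C8, and C8 by a double bond to C6. C6 bears a pyridine ring, attached at the ring carbon next to the ring nitrogen.

We write the whole step out: `ClC(Cl)(Cl)[C:7](=[NH:9])[O:2][CH2:1]/[CH:8]=[CH:6]/c1ccccn1>>ClC(Cl)(Cl)[C:7]([NH:9][C@@H:6](c1ccccn1)[CH:8]=[CH2:1])=[O:2]`

As drawn, from left to right, this step is a [3,3]-sigmatropic rearrangement of an allylic imidate to an amide (the Overman type).

Reading the two sides, N9-C6 forms and O2-C1 breaks. C8-C6 drops to a single bond and C1-C8 rises to a double bond. C7-O2 rises to a double bond and N9-C7 drops to a single bond. At the transition state the reacting atoms form a ring of six atoms, a chair. One convention for the board: bond orders are Wiberg bond orders in the IAO basis and charges are IAO charges.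

What should we look for from the structures alone? The forecaster reasoned that exchanging the imidate for an amide should release a great deal of energy. A step so strongly favourable should have an early transition state, with N9-C6 still long. The forecaster argued that the pyridine ring on C6 would let C6 and C8 carry partial positive charge (it was mistaken about C8, since an allyl unit carries such charge on its ends, here C6 and C1), while O2 and N9 would carry partial negative charge. That polarisation should loosen O2-C1 before N9-C6 has progressed much, yet both changes should run in one smooth stage with no intermediate. The forecaster expected the ring on C6 to lower the cost of such a partly ionic transition state, and it reasoned its way to a blind figure for the barrier.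

Now we walk the path. What follows is electronic energy at B3LYP-D3(BJ)/def2-SVP in the gas phase wherever nothing else is named, with each barrier counted from the minimum at the reactant end of the path. Our eyes go to O2-C1 and N9-C6: 24% into the stretch of the path in which the bonds change, the electronic energy at B3LYP-D3(BJ)/def2-SVP in the gas phase stands at 27.0 kcal/mol above the minimum at the reactant end of the path; N9-C6 is 2.42 Å long (bond order 0.12), O2-C1 is 1.84 Å long (0.55).

Where does the transition state lie? The transition state comes at 42% of the stretch of the path in which the bonds change.

How high is that saddle point? The calculation gives a barrier of 36.2 kcal/mol in electronic energy above the minimum at the reactant end of the path at ωB97M-V/def2-TZVP//B3LYP-D3(BJ)/def2-SVP in the gas phase. Beside it stands a barrier of 29.9 kcal/mol in electronic energy above the minimum at the reactant end of the path at B3LYP-D3(BJ)/def2-SVP in the gas phase. The blind forecast of 26.0 kcal/mol for the barrier in electronic energy above the minimum at the reactant end of the path at B3LYP-D3(BJ)/def2-SVP in the gas phase came out 3.9 kcal/mol too low.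

On the position of the saddle point, the blind forecast that the transition state would be early does not hold: the two forming and breaking bonds have made 46% of their change in bond order at the transition state, on average: by that measure (under 40% early, over 60% late) it is central; where it lies on the way, in per cent of the stretch, is another measure.

Do O2-C1 and N9-C6 change together or one after the other? The blind forecast that O2-C1 would change before N9-C6 along the path holds: along the path O2-C1 changes before N9-C6. O2-C1 reaches half of its change at 32% of the stretch of the path in which the bonds change, and N9-C6 reaches half of its change at 61% of that stretch. The blind forecast that the path would run in one stage holds: along the path the bonds change in one stage.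

We stop again at N9-C6 and O2-C1: 48% into the stretch of the path in which the bonds change, the electronic energy at B3LYP-D3(BJ)/def2-SVP in the gas phase stands at 29.6 kcal/mol above the minimum at the reactant end of the path; N9-C6 is 2.19 Å long (bond order 0.33), O2-C1 is 2.14 Å long (0.24).

At 48% of that stretch the path is not yet at its end: the energy there lies 42.7 kcal/mol above the minimum at the product end of the path. The calculation gives a reaction energy of -13.1 kcal/mol in electronic energy between the minima at the two ends of the path at B3LYP-D3(BJ)/def2-SVP in the gas phase.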